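`Br[C:4]#[N+:6][O-:8].O=C/[CH:9]=[CH:2]/c1ccco1`

Student: If I quote a barrier for this cycloaddition, how far does the number depend on the level at which it is evaluated?

Tutor: Start with the bonds. C4-C9 forms and O8-C2 forms. Those are the two new bonds, and they join `Br[C:4]#[N+:6][O-:8]` to `O=C/[CH:9]=[CH:2]/c1ccco1`. In the drawn structures C4-N6 drops to a double bond, and C9-C2 drops to a single bond. The product is `O=C[C@@H:9]1[C:4](Br)=[N:6][O:8][C@H:2]1c1ccco1`. Its new ring holds C9, C4, N6, O8 and C2; the bromine stays on C4, the aldehyde group on C9 and the furyl group on C2.

At the saddle point the reacting atoms form a ring of five atoms, and the aldehyde carbonyl group is s-trans to the reacting C9-C2 double bond. That saddle point and the minima on both sides were optimised at B3LYP-D3(BJ)/def2-SVP in the gas phase. Every other level is a single point on those same structures.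

Now the open questions. What does going to each of the other two levels do to the barrier, and by how much? How high is the barrier at each level? Before any energy, a word on convention: unless something else is named, an energy here is an electronic energy at B3LYP-D3(BJ)/def2-SVP in the gas phase, and a barrier is counted from the separated molecules.

The shifts come before the barriers themselves. As for the single point taken up at the start, in electronic energy in the gas phase, the change from B3LYP-D3(BJ)/def2-SVP to PBE0-D3(BJ)/def2-SVP//B3LYP-D3(BJ)/def2-SVP moves the barrier, counted from the separated molecules, by 0.7 kcal/mol, which counts as about the same. As for the other single point, in electronic energy in the gas phase, the change from B3LYP-D3(BJ)/def2-SVP to ωB97X-D/def2-SVP//B3LYP-D3(BJ)/def2-SVP raises the barrier, counted from the separated molecules, by 4.7 kcal/mol.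

Then the barriers, in the same order of levels. At the geometry's own level the two molecules face a barrier of 4.5 kcal/mol in electronic energy above the separated molecules at B3LYP-D3(BJ)/def2-SVP in the gas phase. The single point that comes next yields a barrier of 5.2 kcal/mol in electronic energy above the separated molecules at PBE0-D3(BJ)/def2-SVP//B3LYP-D3(BJ)/def2-SVP in the gas phase. The remaining single point yields a barrier of 9.3 kcal/mol in electronic energy above the separated molecules at ωB97X-D/def2-SVP//B3LYP-D3(BJ)/def2-SVP in the gas phase.

The reaction energies stand apart from the barriers. How does the ring product lie against the two separate molecules? At the geometry's own level the calculation finds a -38.6 kcal/mol reaction energy in electronic energy between the separate, relaxed molecules of the two sides at B3LYP-D3(BJ)/def2-SVP in the gas phase. Next comes a -45.2 kcal/mol reaction energy in electronic energy between the separate, relaxed molecules of the two sides at PBE0-D3(BJ)/def2-SVP//B3LYP-D3(BJ)/def2-SVP in the gas phase. The remaining entry is a -46.2 kcal/mol reaction energy in electronic energy between the separate, relaxed molecules of the two sides at ωB97X-D/def2-SVP//B3LYP-D3(BJ)/def2-SVP in the gas phase.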